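`C[C:3]#[C:9]C.COC(OC)[S:6][OH:1]`

As drawn, a methyl group sits on each triple-bonded carbon, C3 and C9, of the alkyne `C[C:3]#[C:9]C`, and S6 of the sulfenic acid `COC(OC)[S:6][OH:1]` bears a dimethoxymethyl group and O1, with H1 on O1. The product side holds one molecule, `COC(OC)[S@@:6](/[C:9](C)=[CH:3]/C)=[O:1]`. The step drawn here, read from left to right, is a syn addition of a sulfenic acid to an alkyne over five centres, giving the vinyl sulfoxide. All atoms of both reactants stand in that one molecule. H1 passes from O1 to C3: O1-H1 breaks and the new bond C3-H1 forms. C9-S6 is also a new bond, joining an alkyne carbon to the sulfur. C3-C9, drawn triple in the alkyne, is drawn double in the product. C3 there carries its methyl group and the former H1; C9 carries its methyl group and S6. Across that double bond H1 and S6 stand cis, as do the two methyl groups. The sulfur-oxygen link, single in the acid, is drawn double in the product, and O1 carries no hydrogen there. S6 has three neighbours in the product: O1, C9 and the carbon of the dimethoxymethyl group. It is drawn with a defined configuration, as a stereocentre. All energies are electronic energies in the gas phase; a reaction energy is the difference between the separate, relaxed molecules of the two sides; the geometries come from B3LYP-D3(BJ)/def2-SVP and stay the same at both levels. At B3LYP/def2-SVP this step's reaction energy is -15.6 kcal/mol; at B3LYP-D3(BJ)/def2-SVP it is -23.1 kcal/mol: the reaction energy shifts by -7.5 kcal/mol. For this class (339 counted steps), the median shift is -6.9 kcal/mol and eight of ten fall between -9.5 kcal/mol and -5.3 kcal/mol; among those counted, this step lies inside that span. With a further step of this class in hand, its reaction energy at B3LYP/def2-SVP less 6.9 kcal/mol stands for the one at B3LYP-D3(BJ)/def2-SVP; 2.6 kcal/mol is the margin, as far as that span reaches from the median; what the margin covers is the shift's spread among the counted steps, not the error of either level. On this step: -15.6 kcal/mol less 6.9 kcal/mol gives -22.5 kcal/mol, where B3LYP-D3(BJ)/def2-SVP gives -23.1 kcal/mol; the two values lie 0.6 kcal/mol apart, inside the margin; taken over unchanged, the value at B3LYP/def2-SVP would lie 7.5 kcal/mol from the one at B3LYP-D3(BJ)/def2-SVP.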